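At the reactant end of the path, before any bond has started to change, two molecules are present: the ketene `C=C=O` and the alkene `C=C(OC)OC`. With the reacting atoms labelled, the step is `O=[C:3]=[CH2:1].CO[C:5](OC)=[CH2:9]>>CO[C:5]1(OC)[C:3](=O)[CH2:1][CH2:9]1`. The step drawn here, read from left to right, is a [2+2] cycloaddition of a ketene with an alkene to a cyclobutanone.

In the ketene, three heavy atoms form a chain: the oxygen, C3 and C1. C3 carries two double bonds, one to the oxygen and one to C1, and bears no hydrogen. C1 is a methylene end with two hydrogens and no other group. In the alkene, C5 and C9 are joined by the double bond. C5 bears two methoxy groups, each attached through its oxygen, and no hydrogen. C9 is again a methylene end, with two hydrogens and no other group.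

Between the two ends of the step, C1-C9 forms and joins the two methylene ends. C3-C5 forms and joins the carbon of the ketene's carbonyl group to the carbon that bears the methoxy groups. C1-C3 drops to a single bond, and C5-C9 drops to a single bond. The bond from C3 to its oxygen is drawn double on both sides of the reaction, and the two methoxy groups stay on C5. No atom leaves and no hydrogen moves, so the product holds every atom of both reactants.

The neighbours of each labelled carbon can be counted on both sides. C3 has two neighbours in the ketene and three in the product, the new one being C5. C5 goes from three neighbours to four, the new one being C3. C1 and C9 each go from three neighbours to four, and the new neighbour of each is the other.

The product is a ring of four carbons, read around as C3, C1, C9, C5 and back to C3. In it the carbonyl carbon C3 stands between the methylene carbon C1 and C5, and C5 carries both methoxy groups right next to the carbonyl group. The methylene carbons C1 and C9 are bonded to each other.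

Energies are electronic, at B3LYP-D3(BJ)/def2-SVP in the gas phase, counted from the complex of the two partners; how far a bond has come means the share made of its change in Wiberg bond order between the path's two ends. The step has a barrier of 39.3 kcal/mol and a reaction energy of -13.6 kcal/mol. The saddle point has C1-C9 at 2.40 Å (bond order 0.38) and C3-C5 at 1.75 Å (bond order 0.59). At the saddle point the two forming bonds have come 53% of their way on the mean; its class, 53 steps computed alike, has a median of 41%, with eight of ten from 26% to 49%: this step lies over the upper end of that span. Halved at the median of their reaction energies, -28.4 kcal/mol, these steps show a median of 30% at the saddle points of the more downhill half and of 47% in the other half: in this class the bonds have come less far at the saddle points of the more downhill steps; this step is of the less downhill half. Beside two other classes computed alike, from the most downhill on, each with its median reaction energy and the median of how far the bonds have come at its saddle points: 223 steps of the kind a 1,3-dipolar cycloaddition of a nitrone to an alkyne: -43.3 kcal/mol, 31%; this step's own class, 53 steps: -28.4 kcal/mol, 41%; 210 steps of the kind a Diels-Alder reaction of an azine with an alkene: -7.0 kcal/mol, 42%. In 0 of every 100 steps of this step's class the bond that stands in C1-C9's place is further along at the saddle point than the one in C3-C5's, in 100 the other way round; in 0 the two are level or no call can be made; in this step C3-C5 is the further along. At the more reliable ωB97M-V/def2-TZVP the median reaction energy for the Diels-Alder reaction of an azine with an alkene would be about -13 kcal/mol in place of -7.0 kcal/mol.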